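The forecaster thought first of a proton shift inside one molecule. In `[H]/N=C\C(=C)/[C:7](N[NH2:6])=[N:3]\[H]` the hydrogen H6 stands on N6, the outer nitrogen of the hydrazine group on C7, and the imine nitrogen N3 is bonded to that same carbon.

What has to change? N6-H6 breaks and N3-H6 forms, and the result is `[H]/N=C\C(=C)[C-:7](/[NH+]=[N:6]/[H])[NH2:3]`. As drawn, C7 then carries a negative formal charge and the inner hydrazine nitrogen a positive one. The atoms that take part, H6, N6, the inner nitrogen, C7 and N3, make a ring of five.

How hard would that ring make the transfer? The forecaster reasoned that N6, H6 and N3 could not line up within so small a ring. It reasoned that the hydrogen would have to be handed across a bent and compressed arrangement. A transfer without any helper molecule should then be costly, in the forecaster's view.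

What would the separated charges of the product add? The forecaster argued that nothing around the molecule would steady them, and it thought that the product should lie above the reactant in energy. It reasoned that the vinyl and imine groups beside C7 might spread the negative charge and soften the penalty, but it was mistaken about the imine, which is cross-conjugated and, unlike the vinyl group, cannot take up that charge by resonance. The forecaster concluded that the cost of the ring and the cost of the product should combine in the barrier.

Where would the transition state stand? The forecaster inferred that a step toward so costly a product should have a late transition state. It pictured the new bond to N3 as close to complete, and it expected the old bond to N6 to be stretched by then.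

Now the geometry of the saddle point. On the acceptor side the calculation gives N3-H6 at 1.19 Å at the transition state, against N3-H6 at 1.02 Å at the product end of the path. On this length, the blind forecast of 1.20 Å for N3-H6 at the transition state is 0.01 Å longer than the calculated value and counts as a hit.

On the side that gives up the hydrogen, the calculation starts from N6-H6 at 1.02 Å at the reactant end of the path and arrives at N6-H6 at 1.45 Å at the transition state. On this length, the forecast of 1.40 Å for N6-H6 is 0.05 Å shorter than the calculated value and counts as a hit.

How far have the two bonds come? A word on the measure is needed: bond orders are Wiberg bond orders in the IAO basis and charges are IAO charges, at B3LYP-D3(BJ)/def2-SVP. The calculation finds N3-H6 with a bond order of 0.55 at the transition state and N6-H6 with a bond order of 0.35. In terms of progress, the two forming and breaking bonds have made 64% of their change in bond order on average. On the position of the transition state: the blind forecast that the transition state would be late holds: this is a late transition state.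

How high is the climb? For the energies, barriers are counted from the minimum at the reactant end of the path; unless something else is named they are given in electronic energy, in the gas phase, at ωB97M-V/def2-TZVP//B3LYP-D3(BJ)/def2-SVP. The calculation gives a 24.0 kcal/mol reaction energy in electronic energy between the minima at the two ends of the path at ωB97M-V/def2-TZVP//B3LYP-D3(BJ)/def2-SVP in the gas phase. For the climb itself it gives a barrier of 31.8 kcal/mol in electronic energy above the minimum at the reactant end of the path at ωB97M-V/def2-TZVP//B3LYP-D3(BJ)/def2-SVP in the gas phase. On the barrier: the blind forecast of 41.0 kcal/mol for the barrier in electronic energy above the minimum at the reactant end of the path at ωB97M-V/def2-TZVP//B3LYP-D3(BJ)/def2-SVP in the gas phase lies 9.2 kcal/mol over the calculated value.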